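The ring of atoms in which the bonds change, five atoms at the saddle point, is drawn from the two molecules of `C[Si](C)(C)[N:4]=[N+:7]=[N-:1].Cl[C:3]#[CH:9]>>C[Si](C)(C)[n:4]1[n:7][n:1][cH:9][c:3]1Cl`. As drawn, from left to right, this step is a 1,3-dipolar cycloaddition of an azide to an alkyne. One molecule, `C[Si](C)(C)[N:4]=[N+:7]=[N-:1]`, is trimethylsilyl azide: a chain of three nitrogen atoms, N4, N7 and N1, with a silicon atom on N4 that carries three methyl groups. As drawn, N4 is joined to N7 by a double bond and N7 to N1 by a double bond; N7 bears a formal positive charge and N1 a formal negative charge. The silicon group therefore stands at one end of the chain, and the negatively charged nitrogen stands at the other. The partner, `[CH:9]#[C:3]Cl`, is chloroethyne, an alkyne of two carbon atoms joined by the triple bond C3-C9. C3 bears the chlorine atom and C9 bears the hydrogen atom. The labels pair the ends of the two molecules: the silicon-bearing nitrogen meets the chlorine-bearing carbon, and the negatively charged nitrogen meets the hydrogen-bearing carbon. Two new bonds form, N4-C3 and N1-C9. The three other bonds of the reacting atoms are N4-N7, N7-N1 and C3-C9. Each is drawn as a multiple bond on the left and as a ring bond on the right, and none of the three breaks. No atom leaves either molecule. The product, `C[Si](C)(C)[n:4]1[n:7][n:1][cH:9][c:3]1Cl`, holds a new triazole ring closed by N4-C3 and N1-C9, with the silicon group on N4, chlorine on C3, hydrogen on C9, and neither N7 nor N1 bearing a substituent or a formal charge. Counted from the separated molecules; in this class two molecules meet at the saddle point; all at B3LYP-D3(BJ)/def2-SVP, geometries and harmonic frequencies too, as ideal gases at 298.15 K and 1 atm each. The Gibbs free energy of activation is the electronic barrier plus the changes in zero-point energy and thermal enthalpy, plus the entropy term, which is minus the temperature times the change in entropy. In electronic energy 15.5 kcal/mol, in free energy 27.1 kcal/mol: this reaction's correction comes to +11.6 kcal/mol. Two molecules become one unit at the saddle point, so free motion turns into vibration: the entropy term alone comes to +11.7 kcal/mol. Four in five of 132 counted reactions of the class show a correction from +11.5 kcal/mol to +14.1 kcal/mol, median +12.4 kcal/mol; here it lies inside that range. For a further reaction of the class: its electronic barrier plus 12.4 kcal/mol, margin 1.7 kcal/mol: enough in at least four of five counted reactions. This reaction's own sum, 27.9 kcal/mol, misses the computed 27.1 kcal/mol by 0.8 kcal/mol: inside the margin.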